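A: `C/[CH:2]=[C:7](N)/[C:12](N)=[CH:5]\N>>C[CH:2]1[C:7](N)=[C:12](N)[CH:5]1N` and `N[CH2:6][CH:13]1C[CH:4]1[CH:14]=[CH2:8]>>N/[CH:6]=[CH:13]/C/[CH:4]=[CH:14]\[CH3:8]`: call them the first reaction and the second reaction. Do two barriers keep their order and their distance from each other on the way from electronic energy to free energy?

B: Before any energy, the structures. What is the starting molecule of the first reaction?

A: An open chain of four labelled carbons, C2, C7, C12 and C5, drawn with two double bonds and a single bond between them. C2 bears a methyl group and a hydrogen. C7 and C12 each bear an amino group. C5 bears the third amino group and a hydrogen.

B: Which bonds change?

A: The two chain ends meet: C5-C2 forms. That is the one new bond, and nothing is drawn as breaking. C12-C5 drops to a single bond, C7-C2 drops to a single bond, and C12-C7 rises to a double bond.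

B: And what is there at the end?

A: The product is a four-membered carbon ring with one double bond. The double bond lies between C7 and C12, each still bearing its amino group. C2 and C5 are now saturated ring carbons, C2 with the methyl group and C5 with the amino group. At the saddle point the reacting atoms form a ring of four atoms.

B: Now the second reaction.

A: Its starting molecule is a three-membered carbon ring with two side groups. C13 and C4 are ring carbons, and an unlabelled methylene group is the third ring member. C4 bears a vinyl group made of C14 and C8, with C8 the methylene end. C13 bears the carbon C6, which carries the amino group and the hydrogen H6.

B: What moves?

A: H6 passes from one carbon to another: C6-H6 breaks and C8-H6 forms. The ring bond C13-C4 breaks. C6-C13 rises to a double bond, C4-C14 rises to a double bond, and C8-C14 drops to a single bond. The reacting atoms H6, C6, C13, C4, C14 and C8 form a ring of six atoms at the saddle point.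

B: And the product?

A: An open chain with two double bonds, kept apart by the former ring methylene group. C8 has become a methyl group, and the amino group on C6 now sits on a double-bonded carbon.

B: Where are the two alike, read off the drawings?

A: Both molecules are built from carbon, nitrogen and hydrogen, both bear amino groups, and in both the double bonds shift around a ring of reacting atoms.

B: And where do they part?

A: One closes a ring and the other opens one. The first reaction goes from two double bonds to one, the second reaction from one to two. Three amino groups stand against one. The ring of reacting atoms counts four in the first reaction and six in the second reaction. As for the atoms at the changing bonds, one or more of the bonds that form or break in the second reaction end at a hydrogen atom, in the first reaction none does; both start from one molecule and end as one.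

B: Which convention do the energies use?

A: The level is ωB97M-V/def2-TZVP on geometries from B3LYP-D3(BJ)/def2-SVP in the gas phase throughout; each barrier is counted from the minimum at the reactant end of the path. The frequencies at B3LYP-D3(BJ)/def2-SVP give the zero-point and thermal terms; the temperature is 298.15 K.

B: The five kinds of energy for each, please.

A: For the first reaction, in kcal/mol: 43.9 in electronic energy, 42.2 with zero-point energy, 41.9 as an enthalpy, 42.8 as a free energy (harmonic, 1 atm), 42.5 as a free energy (low modes after Grimme, 1 M). From electronic energy to free energy, the second reaction's barrier in kcal/mol reads 40.0, 36.5 (zero-point energy added), 36.0 (enthalpy), 37.4 (free energy, harmonic, 1 atm), 37.1 (free energy, low modes after Grimme, 1 M).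

B: What does the zero-point energy do to each barrier?

A: In the calculation, adding zero-point energy moves the second reaction's barrier by -3.5 kcal/mol and the first reaction's by -1.7 kcal/mol: the second reaction's step is the lower by 1.8 kcal/mol.

B: Which step from one kind of energy to the next stands out in size?

A: Among the steps, the largest single step in size is the same in both reactions, zero-point energy: -1.7 kcal/mol in the first, -3.5 kcal/mol in the second.

B: How do these two zero-point steps sit among other computed reactions of their kinds?

A: Against its own kind, the first reaction's zero-point step, -1.7 kcal/mol, lies between the first and the last tenth of the 4,114 computed reactions from one molecule with no hydrogen among the atoms whose bonds form or break: median -1.8 kcal/mol, first and last tenth -3.3 kcal/mol and -0.8 kcal/mol. Likewise, the second reaction's zero-point step, -3.5 kcal/mol, lies between the first and the last tenth of the 2,905 computed reactions from one molecule with a hydrogen among the atoms whose bonds form or break: median -3.7 kcal/mol, first and last tenth -5.5 kcal/mol and -2.6 kcal/mol.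

B: The final entry of each series changes the standard state too. What does that change do?

A: From 1 atm to 1 M neither free-energy barrier moves: in each reaction one species becomes one saddle point.

B: Back to the opening question, then.

A: Computed from end to end, in electronic energy the first reaction's barrier is the higher by 3.9 kcal/mol, in free energy (low modes after Grimme, 1 M) by 5.4 kcal/mol: the gap has grown by 1.5 kcal/mol.

B: How often does the zero-point comparison come out this way among pairs of this kind?

A: Counted over such pairs, the zero-point step is the lower where a hydrogen is among the atoms whose bonds form or break, as in 82 of 100 pairs of this kind.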